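In `CCC[CH2:7][OH:8].CCC[N:2]=[CH2:6]>>CCC[CH:7]=[O:8].CCC[NH:2][CH3:6]`, the bonds to be made are H7-C6 and H8-N2, and the bonds to be broken are H7-C7 and O8-H8. The step drawn here, read from left to right, is an uncatalysed transfer of two hydrogens from an alcohol to an imine.

On the left stands the four-carbon alcohol `CCC[CH2:7][OH:8]`. Its oxygen O8 holds H8, and its end carbon C7 holds O8, a propyl chain, H7 and one further hydrogen. Beside it stands the imine `[CH2:6]=[N:2]CCC`. Its nitrogen N2 carries a propyl chain and is double-bonded to C6, a methylene end with two hydrogens. On the right stand the aldehyde `CCC[CH:7]=[O:8]` and the amine `CCC[NH:2][CH3:6]`. H7 passes from C7 to C6, and the methylene end becomes a methyl group on nitrogen. H8 passes from O8 to N2, which ends up with three single bonds: to its propyl chain, to C6 and to the former H8. C7-O8 rises to a double bond, and C6-N2 drops to a single bond. The aldehyde carbon C7 now bears a propyl chain, one hydrogen and O8, and O8 has no hydrogen left.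

Each reaction energy is taken between the separate, relaxed molecules of the two sides; the comparison is of electronic energies in the gas phase; the two levels differ in how the energy is computed, not in the structures: the geometries are those of B3LYP-D3(BJ)/def2-SVP. This step's reaction energy is -7.2 kcal/mol at M06-2X/def2-TZVP and -8.4 kcal/mol at ωB97M-V/def2-TZVP; the shift is -1.2 kcal/mol. For this class (168 counted steps), the shift has a median of -1.2 kcal/mol, eight of ten from -1.6 kcal/mol to -0.9 kcal/mol; this step is among those counted and lies inside that span. On a further step of the class, take 1.2 kcal/mol off the value at M06-2X/def2-TZVP, and the result estimates that step's reaction energy at ωB97M-V/def2-TZVP; 0.4 kcal/mol is the margin (how far that span reaches from its median); the margin tells how well the one level can stand in for the other in this class, not how accurate either is. Worked on this step, -7.2 kcal/mol less 1.2 kcal/mol makes -8.4 kcal/mol: the value at ωB97M-V/def2-TZVP, to the tenth.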